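The ring in which the bonds change at the saddle point of `CC(C)[C:3]([O:8][CH2:4][CH:7]=[CH2:5])=[S:6]>>CC(C)[C:3](=[O:8])[S:6][CH2:5][CH:7]=[CH2:4]` holds six atoms: S6, C3, O8, C4, C7 and C5. As drawn, from left to right, this step is a concerted [3,3] rearrangement of an O-allylic thiono compound to the S-allylic thiolo compound. In the reactant, C3 bears the isopropyl group, a double bond to S6 and a single bond to O8. O8 carries the allyl chain, in which C4 is a methylene attached to O8, C7 is the central methine, and C5 is the terminal methylene, double-bonded to C7. S6-C5 forms and O8-C4 breaks. C3-O8 rises to a double bond and S6-C3 drops to a single bond. In the chain, C4-C7 rises to a double bond and C7-C5 drops to a single bond. New in the product are the carbon-oxygen double bond at C3 and the sulfur-carbon bond at C5: S6 links C3 to the allyl chain, whose terminal methylene is now C4. One level throughout, B3LYP-D3(BJ)/def2-SVP, geometries and harmonic frequencies included; 298.15 K, an ideal gas at 1 atm; in this class one molecule passes through the saddle point; each barrier is taken from the reactant at its lowest located minimum. A free energy of activation holds more than the electronic barrier: the changes in zero-point energy and thermal enthalpy, and the entropy change times minus the temperature. A correction of -0.7 kcal/mol leads from this step's barrier of 27.6 kcal/mol in electronic energy to 26.9 kcal/mol in free energy. Four in five of 236 counted steps of the class show a correction from -1.6 kcal/mol to -0.1 kcal/mol, median -0.9 kcal/mol; this step's correction lies inside that range. With 0.9 kcal/mol taken off, the electronic barrier met the barrier in free energy within 0.8 kcal/mol in at least four of five counted steps; the same serves for a further step of the class. For this step the median correction gives 26.7 kcal/mol, the computed barrier 26.9 kcal/mol: a gap of 0.2 kcal/mol, inside the margin.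

How often such an estimate holds was counted on some computed cases of the class; for further cases it may hold less often.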